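Question: across `O=C(C(F)(F)F)[C:9]#[N+:2][S-:3].c1coc([C:5]#[N:6])n1>>O=C(C(F)(F)F)[c:9]1[n:2][s:3][c:5](-c2ncco2)[n:6]1`, which bonds are made and which are lost, what is each molecule, and what stands at the reacting atoms?

Answer: two bonds have to be made, C9-N6 and S3-C5, and none has to be broken outright. As drawn, from left to right, this step is a 1,3-dipolar cycloaddition of a nitrile sulfide to a nitrile. The left side holds two molecules. The nitrile sulfide is `O=C([C:9]#[N+:2][S-:3])C(F)(F)F`, with a chain of three reacting atoms: C9 is triply bonded to N2, N2 is bonded to S3, and S3 has no other partner. The drawing places a formal positive charge on N2 and a formal negative charge on S3. Beyond the chain, C9 carries a carbonyl carbon, which bears a trifluoromethyl group and a doubly bonded oxygen. The nitrile is `[N:6]#[C:5]c1ncco1`. Its cyano group is C5 triply bonded to N6, with N6 at the open end and no formal charge on either atom. C5 is attached to an oxazole, a five-membered ring of three carbons, one oxygen and one nitrogen, at the ring carbon between the oxygen and the nitrogen. The right side is one molecule, `O=C([c:9]1[n:2][s:3][c:5](-c2ncco2)[n:6]1)C(F)(F)F`, with no formal charges. Its new five-membered ring runs through C9, N2, S3, C5 and N6. C9-N6 joins the carbon end of the nitrile sulfide to the nitrogen of the cyano group, and S3-C5 joins the sulfur end to the cyano carbon. C9-N2 and N6-C5, each a triple bond on the left, are ring bonds on the right.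

A reaction energy is the difference between the separate, relaxed molecules of the two sides; all energies are electronic energies in the gas phase; one set of geometries, optimised at B3LYP-D3(BJ)/def2-SVP, serves both levels. This step's reaction energy is -58.0 kcal/mol at B3LYP-D3(BJ)/def2-SVP and -55.5 kcal/mol at B3LYP-D3(BJ)/def2-TZVP: the reaction energy shifts by +2.5 kcal/mol. For this class (61 counted steps), the same change of level shifts the reaction energy by +3.3 kcal/mol in the median, by +2.6 kcal/mol to +4.0 kcal/mol in eight of ten; among those counted, this step lies under that span. With a further step of this class in hand, add 3.3 kcal/mol to its reaction energy at B3LYP-D3(BJ)/def2-SVP to estimate the one at B3LYP-D3(BJ)/def2-TZVP, usually to within 0.7 kcal/mol, that span's farthest reach from its median; the margin is on the shift between the two levels alone, not on how accurate either level is. This step by the rule: -58.0 kcal/mol plus 3.3 kcal/mol comes to -54.7 kcal/mol; the value computed at B3LYP-D3(BJ)/def2-TZVP is -55.5 kcal/mol, a gap of 0.8 kcal/mol, outside the margin.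

How often such an estimate holds was counted on some computed cases of the class; for further cases it may hold less often.

For steps much like this one the more reliable ωB97M-V/def2-TZVP puts the reaction energy about 11 kcal/mol lower than B3LYP-D3(BJ)/def2-TZVP does, which would make it about -66 kcal/mol for this step.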